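Start with the drawing: `C[N+:8](=[CH2:7])[N-:2]C(=O)C(F)(F)F.C/[CH:5]=[CH:1]\[N+](=O)[O-]>>C[N:8]1[CH2:7][C@H:1]([N+](=O)[O-])[C@H:5](C)[N:2]1C(=O)C(F)(F)F`. What sits on the reacting atoms? C7 is a methylene end bonded to N8, which carries a methyl group and the formal positive charge. N2 carries the formal negative charge and the trifluoroacetyl group. On the alkene, C1 bears the nitro group and C5 bears a methyl group.

As drawn, from left to right, this step is a 1,3-dipolar cycloaddition of an azomethine imine to an alkene.

Which bonds change? Two bonds form, C7-C1 and N2-C5, and C7-N8 and C1-C5 each drop to a single bond. The product as drawn holds a five-membered ring.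

How high should the climb be? The forecaster reasoned that the trifluoroacetyl group would make the dipole a poorer donor and raise the barrier. It reasoned that the nitro-bearing alkene should be a strong acceptor and should offset that rise. The methyl group on C5 was thought to add some cost as N2 approaches.

And the overall energy change? The forecaster argued that trading two pi bonds for two sigma bonds and a ring should be strongly downhill. The forecaster expected lost delocalization through the trifluoroacetyl group to take some of that back. It expected the same of the nitro group's lost conjugation with the alkene and of eclipsing in the new ring.

Now you need a convention for the energies: unless something else is named, an energy here is an electronic energy at ωB97M-V/def2-TZVP on geometries from B3LYP-D3(BJ)/def2-SVP in the gas phase and a barrier is counted from the separated molecules.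

So what is the height of the saddle point? The calculation gives a 7.9 kcal/mol barrier above the separated molecules, in electronic energy at ωB97M-V/def2-TZVP//B3LYP-D3(BJ)/def2-SVP in the gas phase.

The blind forecast of 14.0 kcal/mol for the barrier in electronic energy above the separated molecules at ωB97M-V/def2-TZVP//B3LYP-D3(BJ)/def2-SVP in the gas phase came out 6.1 kcal/mol too high.

What happens as you move to other kinds of energy? Zero-point energy comes in with a 9.5 kcal/mol barrier above the separated molecules, in electronic energy with zero-point energy at ωB97M-V/def2-TZVP//B3LYP-D3(BJ)/def2-SVP in the gas phase. Next in line stands a 9.0 kcal/mol barrier above the separated molecules, in enthalpy at ωB97M-V/def2-TZVP//B3LYP-D3(BJ)/def2-SVP in the gas phase. The harmonic treatment then yields a 24.2 kcal/mol barrier above the separated molecules, in free energy (harmonic, 1 atm) at ωB97M-V/def2-TZVP//B3LYP-D3(BJ)/def2-SVP in the gas phase. Handling the low modes after Grimme brings a 24.2 kcal/mol barrier above the separated molecules, in free energy (low modes after Grimme, 1 atm) at ωB97M-V/def2-TZVP//B3LYP-D3(BJ)/def2-SVP in the gas phase.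

What is a standard state? For a free energy of dissolved molecules, it is a fixed concentration of each species, taken in place of a fixed gas pressure.

On that footing the harmonic treatment yields a 22.3 kcal/mol barrier above the separated molecules, in free energy (harmonic, 1 M) at ωB97M-V/def2-TZVP//B3LYP-D3(BJ)/def2-SVP in the gas phase. The low modes after Grimme bring you to a 22.3 kcal/mol barrier above the separated molecules, in free energy (low modes after Grimme, 1 M) at ωB97M-V/def2-TZVP//B3LYP-D3(BJ)/def2-SVP in the gas phase.

Where does the step lead?

The step has a reaction energy that comes to -37.3 kcal/mol between the minima at the two ends of the path, in electronic energy at ωB97M-V/def2-TZVP//B3LYP-D3(BJ)/def2-SVP in the gas phase.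

The path shows a reaction energy that comes to -33.7 kcal/mol between the minima at the two ends of the path, in electronic energy at B3LYP-D3(BJ)/def2-SVP in the gas phase.

The two sides give a reaction energy that comes to -47.3 kcal/mol between the separate, relaxed molecules of the two sides, in electronic energy at ωB97M-V/def2-TZVP//B3LYP-D3(BJ)/def2-SVP in the gas phase.

On the reaction energy, the blind forecast of -35.0 kcal/mol for the reaction energy in electronic energy between the separate, relaxed molecules of the two sides at ωB97M-V/def2-TZVP//B3LYP-D3(BJ)/def2-SVP in the gas phase came out 12.3 kcal/mol too high.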